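`C[C:10]([CH3:3])=[C:9](C)[N-:8][N+:6]#[C:7]CC#N`

Which bonds have to be made and broken? You need H3-C7 and H3-C3, and you find them in `C[C:10]([CH3:3])=[C:9](C)[N-:8][N+:6]#[C:7]CC#N>>C[C:10](=[CH2:3])/[C:9](C)=[N:8]\[N:6]=[CH:7]\CC#N`. The step drawn here, read from left to right, is a [1,6] shift of hydrogen from a methyl group, cis to the dipole on the far carbon of the vinyl group, to the nitrile carbon of an N-vinyl nitrile imine, giving an azine. This shift is one of two rival steps of this nitrile imine, and this calculation does not show it to beat the other, ring closure to a 4H-pyrazole. What do you have on the left? You have a nitrile imine whose chain runs from C10 through C9 and N8 to N6 and C7. N8 carries the formal negative charge and N6 the formal positive charge. N6 is triply bonded to C7, which bears a cyanomethyl group. C9 bears a methyl group and is double-bonded to C10. C10 bears two methyl groups, and C3 is the carbon of the one that holds H3. Where does H3 end up? It ends up on C7: H3-C3 breaks and H3-C7 forms. Which other bonds change as drawn? C3-C10 rises to a double bond, C9-N8 rises to a double bond, and C10-C9 drops to a single bond. What is new on the right? C3 is now a methylene end, C7 bears the former H3 beside its cyanomethyl group and has a double bond to N6, and the formal charges are gone. Counted from the reactant at its lowest located minimum: electronic energies, gas phase, geometries from B3LYP-D3(BJ)/def2-SVP throughout. 24.4 kcal/mol at B3LYP-D3(BJ)/def2-SVP, 25.9 kcal/mol at ωB97M-V/def2-TZVP: this step's barrier moves by +1.5 kcal/mol between the two. Computed alike, 99 steps of its class show a median move of +1.3 kcal/mol; between -0.2 kcal/mol and +2.3 kcal/mol fall eight of ten moves: this step lies inside that span. The median move of the class, +1.3 kcal/mol, falls short of the allowance in size, so the allowance weighs more; the ωB97M-V/def2-TZVP barrier of a next step computed alike is estimated from its B3LYP-D3(BJ)/def2-SVP barrier by adding the class's median, and 1.5 kcal/mol is the allowance: in eight of ten cases or more a counted step stayed within the allowance. With no median added, this step's two barriers, 24.4 kcal/mol and 25.9 kcal/mol, are 1.5 kcal/mol apart; adding the median gives 25.7 kcal/mol and leaves 0.2 kcal/mol: within the allowance. This step does not belong to the 99 steps counted.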